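`N/[CH:5]=[C:6](/O)C[C:9](=O)[NH2:2]`

In the ring of four reacting atoms C5, C6, C9 and N2 at the saddle point of `N/[CH:5]=[C:6](/O)C[C:9](=O)[NH2:2]>>N[CH:5]([C@:6]1(O)C[C:9]1=O)[NH2:2]`, which bonds change, and how large is the correction to the barrier?

A carbon-carbon bond forms, a carbon-nitrogen bond forms, a carbon-nitrogen bond breaks and a carbon-carbon double bond becomes a single bond: this step and the other members of its class, steps that start from one molecule, taken from two public data sets and computed anew, share this pattern of bonds. Membership goes by the changing bonds and by which of them share an atom, not by what else the molecule bears; the largest member has 10 non-hydrogen atoms.

The reactant is an open chain of four carbons with a nitrogen at each end. C5 bears an amino group and a hydrogen and is double-bonded to C6. C6 bears a hydroxyl group and is joined to a methylene carbon. That methylene carbon is joined to C9, the carbonyl carbon of a primary amide whose nitrogen, N2, carries two hydrogens. C9-N2 breaks and N2-C5 forms, so N2 ends on C5, which now bears two amino groups and a hydrogen beside C6. C9-C6 forms, and C6-C5 drops to a single bond. The new bond closes a three-membered ring of carbons: C6, the methylene carbon and C9. In the product C9 is a ring ketone carbon bearing the carbonyl oxygen, and C6 is a ring carbon bearing the hydroxyl group and C5.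

Both barriers count from the minimum at the reactant end of the path, at B3LYP-D3(BJ)/def2-SVP in the gas phase, with geometries and harmonic frequencies of that level; in this class one molecule passes through the saddle point. At absolute zero the vibrations still hold energy, the zero-point energy; its change up to the saddle point corrects the electronic barrier. In electronic energy the barrier is 80.3 kcal/mol, with zero-point energy 79.0 kcal/mol: this step's correction comes to -1.3 kcal/mol. 180 of this class's steps give a median correction of -2.0 kcal/mol; their middle four fifths span -3.8 kcal/mol to -1.2 kcal/mol; the step told here lies inside that range. Taking 2.0 kcal/mol off the electronic barrier of each of these steps gave the one with zero-point energy to within 1.8 kcal/mol in at least four cases in five: the margin to keep. Checked on this step itself: 78.3 kcal/mol from the rule, 79.0 kcal/mol from the calculation, a distance of 0.7 kcal/mol, inside the margin.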